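At the reactant end of the path all the bonds of the starting alcohol are in place. The reaction as drawn is `C[C@:4]1([C@@H:6](C)[OH:2])O[CH2:8]1>>C[C@:4]1([OH:2])O[CH2:8][C@H:6]1C`. On the left stands a three-membered ring made of C4, C8 and an oxygen atom. C4 also carries a methyl group and the side-chain carbon C6, and C6 carries a methyl group and the hydroxyl oxygen O2. On the right stands a four-membered ring made of C4, that same oxygen atom, C8 and C6. O2 now stands on C4 as its hydroxyl group, and C4 keeps its methyl group. Seen as a swap, the hydroxyl group and the methylene carbon C8 trade places between C4 and C6. The link between those two carbons stays, and so do both bonds to the ring oxygen. Two bonds form and two break: C6-C8 is a new bond, C4-O2 is a new bond, C4-C8 breaks and C6-O2 breaks. In the calculation the reacting atoms form a ring of four atoms at the transition state.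

Two ground rules go with the numbers. The level is B3LYP-D3(BJ)/def2-SVP in the gas phase and the energies are given in electronic energy, unless something else is named; a barrier is counted from the minimum at the reactant end of the path. The bond orders are of Wiberg's kind, in the IAO basis.

Look at C6-O2 and C4-C8, the two bonds that break, and at C6-C8 and C4-O2, the two new ones. The calculation finds that at 3% of the stretch of the path in which the bonds change the electronic energy at B3LYP-D3(BJ)/def2-SVP in the gas phase is 39.0 kcal/mol above the minimum at the reactant end of the path, with C6-C8 at 2.48 Å (bond order 0.01), C4-O2 at 2.24 Å (0.02), C4-C8 at 1.56 Å (0.91), C6-O2 at 1.78 Å (0.81).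

Where does the transition state lie? The transition state comes at 47% of the stretch of the path in which the bonds change. How high does the path climb to get there? The computed answer is a barrier of 93.4 kcal/mol in electronic energy above the minimum at the reactant end of the path at B3LYP-D3(BJ)/def2-SVP in the gas phase. Beside it stands a barrier of 97.8 kcal/mol in electronic energy above the minimum at the reactant end of the path at ωB97M-V/def2-TZVP//B3LYP-D3(BJ)/def2-SVP in the gas phase. How far have the four bonds come at the transition state? The four forming and breaking bonds have made 50% of their change in bond order at the transition state, on average: by that measure (under 40% early, over 60% late) it is central; where it lies on the way, in per cent of the stretch, is another measure.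

Do the four bonds change together or one after the other? Along the path C6-C8 lags behind C6-O2, and along the path C4-O2 lags behind C4-C8. Along the path C4-C8 changes before C6-C8, and along the path C4-O2 lags behind C6-O2. Along the path the bonds change in one stage.

Now C4-O2 and C6-C8 are the bonds to look at, with C4-C8 and C6-O2 beside them. In the computed path, at 75% of the stretch of the path in which the bonds change the electronic energy at B3LYP-D3(BJ)/def2-SVP in the gas phase is 68.6 kcal/mol above the minimum at the reactant end of the path, with C6-C8 at 2.16 Å (bond order 0.76), C4-O2 at 1.71 Å (0.74), C4-C8 at 2.05 Å (0.06), C6-O2 at 2.23 Å (0.06). At 75% of that stretch the path is not yet at its end: the energy there lies 82.8 kcal/mol above the minimum at the product end of the path. As computed, the step has a -14.2 kcal/mol reaction energy in electronic energy between the minima at the two ends of the path at B3LYP-D3(BJ)/def2-SVP in the gas phase.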